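Which groups sit on the ring of the starting molecule, `C[Si](C)(C)C[C:8]1=[CH:9][C:7](=O)[C@H:6]1C#N`? A cyano group and one hydrogen sit on C6, a saturated ring carbon and a stereocentre as drawn. A trimethylsilylmethyl group sits on C8, which is joined to C6 by a single bond and to C9 by the ring's double bond. C9 bears one hydrogen. C7 is the carbonyl carbon of the four-membered ring, and its single bonds go to C9 and to C6. C6 therefore has the carbonyl carbon on one side and the carbon with the silicon-bearing side chain on the other.

What does this molecule become? The product is `C[Si](C)(C)C/[C:8]([CH:9]=[C:7]=O)=[CH:6]\C#N`.

The step drawn here, read from left to right, is an electrocyclic ring opening of a cyclobutenone to a vinylketene.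

Which bonds change between these two structures? C7-C6 breaks, and the ring opens there. C7-C9 rises to a double bond. C8-C6 rises to a double bond. C9-C8 drops to a single bond. The three bonds that change order join atoms that are already bonded in the reactant, and no bond forms between atoms that were apart.

What is new in the product? It is an open chain with two new double bonds. C7 now bears its oxygen and a double bond to C9, which makes up the ketene unit at the end of the chain. C6 now bears its hydrogen, its cyano group and a double bond to C8, and it is a stereocentre no longer. As drawn, the cyano group on C6 and the trimethylsilylmethyl group on C8 stand on the same side of that double bond.

What stays as it was? The cyano group, the trimethylsilylmethyl group, the carbon-oxygen bond and the hydrogens on C6 and C9 all come through the step unchanged.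

B3LYP-D3(BJ)/def2-SVP for energies, geometries and harmonic frequencies alike, an ideal gas at 298.15 K and 1 atm; in this class one molecule passes through the saddle point, and barriers count from the minimum at the reactant end of the path.

The Gibbs free energy of activation is the electronic barrier plus the changes in zero-point energy and thermal enthalpy, plus the entropy term, which is minus the temperature times the change in entropy.

This reaction's barrier: 16.8 kcal/mol in electronic energy, 15.3 kcal/mol in free energy; the correction is -1.5 kcal/mol.

96 reactions counted for the class: a median correction of -1.4 kcal/mol, four in five between -2.0 kcal/mol and -1.0 kcal/mol; here it lies inside that range.

Among these reactions a correction of -1.4 kcal/mol brought the electronic barrier to the one in free energy, within a margin of 0.6 kcal/mol, in at least four cases in five.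

For this reaction the median correction gives 15.4 kcal/mol, the computed barrier 15.3 kcal/mol: a gap of 0.1 kcal/mol, inside the margin.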